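`Clc1ccccc1/[CH:6]=[CH:4]/[O:3][CH2:5][C:9]#[CH:8]>>Clc1ccccc1[C@@H:6]([CH:8]=[C:9]=[CH2:5])[CH:4]=[O:3]`

`CCOC(=O)/[CH:6]=[CH:4]/[O:3][CH2:5][C:9]#[CH:8]>>CCOC(=O)[C@H:6]([CH:8]=[C:9]=[CH2:5])[CH:4]=[O:3]`

Taken from left to right as drawn, each of the two reactions is a propargyl Claisen-type [3,3]-sigmatropic rearrangement to an allene.

The one change between the two structures is the group on C6: a 2-chlorophenyl ring in the 2-chlorophenyl member, an ethoxycarbonyl group in the ethoxycarbonyl member. Left-hand side, for both: an open chain, with C6 double-bonded to C4, C4 bonded to O3, O3 to the methylene carbon C5, C5 to C9, and C9 triple-bonded to the terminal carbon C8. Right-hand side, for both: an aldehyde with C4 as its carbonyl carbon, attached to C6, and an allene running C8, C9, C5, attached to C6 through C8. New on the right: C6-C8 forms. Gone from the left: O3-C5 breaks. C4-O3 rises to a double bond and C6-C4 drops to a single bond. C5-C9 rises to a double bond, and C9-C8, triple on the left, is double on the right. Now the group's position: on both sides it sits directly on C6, an atom whose bonds change. In the 2-chlorophenyl member, a ring carbon is attached to C6, with the chlorine on the neighbouring ring carbon. In the ethoxycarbonyl member, the ester's carbonyl carbon is attached to C6, with the ethyl further off.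

In the solvent model no structure is relaxed again: reactants and products stand as optimised in the gas phase; for both members the reaction energy is taken between the reactant and the product, each at its lowest located minimum, right-hand side less left-hand side; the four reaction energies are electronic energies, computed at B3LYP-D3(BJ)/def2-SVP; lower means further towards the negative; at 1.0 kcal/mol or less apart, two reaction energies are too close to call. In the gas phase the reaction energy of the 2-chlorophenyl member is -21.0 kcal/mol and that of the ethoxycarbonyl member -15.9 kcal/mol; the two differ by 5.1 kcal/mol, with the 2-chlorophenyl member the lower. For the reaction energy in a conductor-like polarizable continuum model of acetonitrile the calculation returns -21.1 kcal/mol for the 2-chlorophenyl member and -15.3 kcal/mol for the ethoxycarbonyl member: the 2-chlorophenyl member is lower in reaction energy by 5.8 kcal/mol. Run the ethoxycarbonyl member's reaction forwards and the 2-chlorophenyl member's backwards, on paper: the energy of that exchange is the ethoxycarbonyl member's reaction energy less the 2-chlorophenyl member's. As the medium changes, the 2-chlorophenyl member's reaction energy shifts by -0.1 kcal/mol, the ethoxycarbonyl member's by +0.6 kcal/mol; that takes the difference from +5.1 kcal/mol to +5.8 kcal/mol: a change of 0.7 kcal/mol. For this class the count runs over 80 pairs, which draw on 55 reactions: a reaction energy shifts by 0.6 kcal/mol in the median, a difference by 0.5 kcal/mol (sizes only); eight in ten differences change by 0.8 kcal/mol at most; for the 70 pairs that can be ranked in the gas phase, the ranking in the conductor-like model of acetonitrile is the same in 65, reversed in none and too close to call in 5; the pairs counted for the class include this pair. If a further pair from the class is to be judged, the difference in the conductor-like model of acetonitrile can be put equal to the one in the gas phase, a rule that is off by 0.8 kcal/mol or less eight times out of ten; in 65 of the 70 ranked pairs the lower member stays the same; single reaction energies are shifted more, but less than twice as much: 0.6 kcal/mol against 0.5 kcal/mol in the median; what is measured is the change of medium, not the error of the continuum model. Held against that rule, this pair's difference changes by 0.7 kcal/mol, within the rule's 0.8 kcal/mol; the 2-chlorophenyl member stays the lower member, in the gas phase and in the conductor-like model of acetonitrile.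

How often such an estimate holds was counted on some computed cases of the class; for further cases it may hold less often.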